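`Fc1cccc(/[CH:5]=[S+:1]/[O-:2])c1.FC(F)(F)[C:6]#[CH:9]`

On C5 of the sulfine `Fc1cccc(/[CH:5]=[S+:1]/[O-:2])c1` sit one hydrogen and a phenyl ring that carries a fluorine meta to the point of attachment; on C6 of the alkyne `FC(F)(F)[C:6]#[CH:9]` sits a trifluoromethyl group, and the other alkyne carbon, C9, bears one hydrogen. The reaction as drawn is `Fc1cccc(/[CH:5]=[S+:1]/[O-:2])c1.FC(F)(F)[C:6]#[CH:9]>>Fc1cccc([C@@H:5]2[S:1][O:2][C:6](C(F)(F)F)=[CH:9]2)c1`. As drawn, from left to right, this step is a 1,3-dipolar cycloaddition of a sulfine (a thiocarbonyl oxide) to an alkyne. In the sulfine, C5 is joined to S1 by a double bond, and S1 carries a formal positive charge. O2 is attached to S1 by a single bond and carries a formal negative charge. The three atoms C5, S1 and O2 thus make up a chain whose two ends are C5 and O2, with S1 in the middle. The alkyne offers its two carbons, C6 and C9, joined by a triple bond. The fluorine stands on the phenyl ring, away from every reacting atom, whereas the trifluoromethyl group stands directly on the reacting atom C6. Two bonds form. The new bond C5-C9 joins the end of the chain that bears the phenyl ring to the alkyne carbon that bears hydrogen, and the new bond O2-C6 joins the oxygen end to the alkyne carbon that bears the trifluoromethyl group. C5-S1 drops to a single bond, and C9-C6 drops to a double bond. New in the product is a five-membered ring of C5, S1, O2, C6 and C9, free of formal charges. Its C5 is a stereocentre, drawn in one configuration, and bears hydrogen and the phenyl ring. Gas phase, electronic energies, barriers from the separated molecules; the geometries come from B3LYP-D3(BJ)/def2-SVP. -0.7 kcal/mol: by so much this step's barrier moves from M06-2X/def2-TZVP, 17.9 kcal/mol, to ωB97M-V/def2-TZVP, 17.2 kcal/mol. The class's own record, 511 steps computed alike: a median move of -0.5 kcal/mol, eight of ten from -1.1 kcal/mol to +0.2 kcal/mol: this step lies inside that span. A small median move, -0.5 kcal/mol: on a next step of this class computed alike allow for 0.7 kcal/mol around the barrier at M06-2X/def2-TZVP with the median added: so near the sum came to the barrier at ωB97M-V/def2-TZVP in eight of ten or more of these steps. For this step the sum is 17.4 kcal/mol and the barrier at ωB97M-V/def2-TZVP 17.2 kcal/mol: 0.2 kcal/mol apart, within the allowance.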